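Let us read the drawing before anything else: `[H]/N=[C:2](\N)[C:8](=O)[OH:6]>>O=[C:8]=[O:6].[H]/N=[CH:2]\N`. C2 is the amidine carbon. It carries an imine nitrogen, an amino group and the carboxyl carbon C8. C8 in turn carries a carbonyl oxygen and the hydroxyl oxygen O6, and H6 sits on O6. On the product side we have carbon dioxide, `O=[C:8]=[O:6]`, and the amidine `[H]/N=[CH:2]\N`, in which the former H6 stands on C2.

So the bookkeeping is short. C8-C2 breaks, O6-H6 breaks, and C2-H6 forms. C8-O6, drawn single in the acid, rises to a double bond in carbon dioxide. The four reacting atoms C2, C8, O6 and H6 form a ring of four atoms at the transition state, and H6 has to be handed across that ring.

What do we want to know? How long are the three bonds at the saddle point? Which of them has made the greater share of its change? How high is the climb for such a tight ring?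

The energies are electronic energies at B3LYP-D3/TZVP in the gas phase, each side as the set optimised it, each molecule on its own: the energies and the saddle point come from the RGD1 data set, which assigned the saddle point to this reaction with a trained classifier and reports no path followed from it at a DFT level. Ours are the bond orders (Wiberg, IAO basis) and the IAO charges, at B3LYP-D3(BJ)/def2-SVP on the set's geometries.

The optimised saddle point has C2-H6 at 1.41 Å and O6-H6 at 1.30 Å and C8-C2 at 1.97 Å at the transition state. On the hydrogen, held between two atoms: O6-H6 is further along than C2-H6 at the transition state. In shares, O6-H6 has made 60% of its change in bond order at the transition state, and C2-H6 has made 36% of its change in bond order. Now the carbon-carbon bond, set against the new bond to hydrogen: C8-C2 is further along than C2-H6 at the transition state, and C8-C2 has made 58% of its change in bond order at the transition state. And the two breaking bonds against each other: O6-H6 and C8-C2 are about equally far along at the transition state. What of the oxygen that becomes part of carbon dioxide? The calculation finds C8-O6 with a bond order of 1.44 at the transition state.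

Where does that place the saddle point between the two sides? Here on average the three forming and breaking bonds stand at 51% of their change in bond order, and this is a central transition state.

Now the energies. The climb comes out as a barrier of 72.9 kcal/mol above the reactant. Next comes a reaction energy that comes to -7.8 kcal/mol. For the way back, the computed figure is an 80.7 kcal/mol reverse barrier above the separate products.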